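How high is the barrier when these two molecules exchange hydrogens, and what does the transition state look like?

Start with what the forecaster could see, and what not. It had the structures, the bonds that change, the level and the medium, and it had no number of the calculation. You can stand in the same place, so here is the step as drawn: `C1CC1[NH2+:7][BH3-:5].COCC[CH:6]=[O:8]>>C1CC1[NH:7][BH2:5].COCC[CH2:6][OH:8]`. As drawn, from left to right, this step is a transfer of two hydrogens from an amine borane to a carbonyl group. Partner A is `[BH3-:5][NH2+:7]C1CC1`, which bears H7, B5, H5 and N7, and partner B is `COCC[CH:6]=[O:8]`, which bears C6 and O8.

Read the structures slowly. In partner A a cyclopropyl ring stands on N7, and N7 is joined to B5. The drawing puts a formal plus on N7 and a formal minus on B5. N7 carries H7 and one further hydrogen, while B5 carries H5 and two further hydrogens. In partner B, C6 is doubly bonded to O8, and C6 also bears a chain that ends in a methoxy group. Two bonds break, H7-N7 and B5-H5. Two bonds form, H7-O8 and H5-C6. C6-O8 drops to a single bond.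

Now the forecaster's reasoning. The forecaster reasoned that boron would give up the hydride and nitrogen the proton, with the polarised carbonyl group taking each at its matched end. It thought that the effects of the cyclopropyl ring on nitrogen and on boron would roughly cancel. The forecaster judged that the chain with its remote ether oxygen would do little electronically. The carbonyl group should then behave as an ordinary, unhindered hydride acceptor. The forecaster concluded that the barrier would be typical for an uncatalysed step of this kind. The forecaster expected the B5-H5 bond to be appreciably stretched at the transition state and the H5-C6 bond to be still long, with H5 about midway. The transition state as a whole should be central, neither reactant-like nor product-like.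

Let us turn to the calculation. The level is ωB97M-V/def2-TZVP//B3LYP-D3(BJ)/def2-SVP in the gas phase, the energies are given in electronic energy and a barrier is counted from the complex of the two partners, unless something else is named. The saddle point has a single imaginary frequency of 690i cm-1, and the path has a single stage.

How high is the climb? The calculation arrives at a barrier that comes to 15.0 kcal/mol above the complex of the two partners, in electronic energy at ωB97M-V/def2-TZVP//B3LYP-D3(BJ)/def2-SVP in the gas phase. The blind forecast of 24.0 kcal/mol for the barrier in electronic energy above the complex of the two partners at ωB97M-V/def2-TZVP//B3LYP-D3(BJ)/def2-SVP in the gas phase lies 9.0 kcal/mol over the calculated value. Over the whole step, the energy balance is a reaction energy that comes to -16.6 kcal/mol between the minima at the two ends of the path, in electronic energy at ωB97M-V/def2-TZVP//B3LYP-D3(BJ)/def2-SVP in the gas phase.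

What does each partner pay for its shape at the saddle point? The electronic distortion energy of partner A at B3LYP-D3(BJ)/def2-SVP in the gas phase, 18.7 kcal/mol, is larger than that of partner B, 16.7 kcal/mol. Against this stands an electronic interaction energy of -36.1 kcal/mol between the two distorted partners at the transition state at B3LYP-D3(BJ)/def2-SVP in the gas phase.

Which pair of frontier orbitals lies closer? The gap from the HOMO of partner B to the LUMO of partner A at B3LYP-D3(BJ)/def2-SVP, 7.6 eV, is larger than the gap from the HOMO of partner A to the LUMO of partner B at B3LYP-D3(BJ)/def2-SVP, 6.3 eV.

Next comes the movement of charge. Charges are IAO charges and bond orders are Wiberg bond orders in the IAO basis, at B3LYP-D3(BJ)/def2-SVP. Partner A has given up 0.27 e of charge at the transition state, and partner B has taken up 0.27 e of charge at the transition state. Looking at single atoms, O8 carries a charge of -0.39 e on O8 at the reactant end of the path and a charge of -0.56 e on O8 at the transition state. B5 has a charge of -0.36 e on B5 at the reactant end of the path and a charge of -0.17 e on B5 at the transition state.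

Follow H5 now, beginning at boron. The path takes in B5-H5 at 1.23 Å at the reactant end of the path and B5-H5 at 1.37 Å at the transition state. The forecast of 1.40 Å for B5-H5 is 0.03 Å longer than the calculated value and counts as a hit. Toward carbon, the optimised structures give H5-C6 at 1.11 Å at the product end of the path and H5-C6 at 1.39 Å at the transition state. The forecast of 1.45 Å for H5-C6 is 0.06 Å longer than the calculated value and counts as a hit. The other travelling hydrogen, H7, sits between nitrogen and oxygen, with H7-N7 at 1.13 Å and H7-O8 at 1.39 Å.

Two further bonds belong in the picture, with a bond order of 1.37 for C6-O8 and a bond order of 0.90 for B5-N7.

So how far have the four changing bonds come at the saddle point? B5-H5 stands at 47% of its change in bond order, and H5-C6 stands at 45% of its change in bond order. H7-O8 stands at 26% of its change in bond order, and H7-N7 stands at 26% of its change in bond order. The four forming and breaking bonds have made 36% of their change in bond order on average. The blind forecast that the transition state would be central does not hold: this is an early transition state.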